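`C[C:3]#[N+:6][O-:1].O=[N+]([O-])/[CH:8]=[CH:2]/C(F)(F)F>>C[C:3]1=[N:6][O:1][C@H:8]([N+](=O)[O-])[C@H:2]1C(F)(F)F`

`C[C:3]#[N+:6][O-:1].CC/[CH:2]=[CH:8]/[N+](=O)[O-]>>CC[C@@H:2]1[C:3](C)=[N:6][O:1][C@H:8]1[N+](=O)[O-]`

The two reactions drawn here belong to one class: read from left to right, each is a 1,3-dipolar cycloaddition of a nitrile oxide to an alkene.

Both reactions start from the same nitrile oxide and share a nitro group on the alkene. In the nitrile oxide, a methyl group stands on C3, C3 is triply bonded to N6, and N6 is bonded to O1; N6 carries a formal positive charge and O1 a formal negative one. The alkene partner in each case is a nitroalkene with a trans double bond C2-C8, and the nitro group stands on C8. In both reactions two bonds form, C3-C2 and O1-C8, and no bond breaks as drawn. C2-C8 drops to a single bond, and C3-N6, triple in the nitrile oxide, is drawn double in the product. The one group that is changed stands on C2: a trifluoromethyl group in the trifluoromethyl member, an ethyl group in the ethyl member. It is attached directly to a reacting atom, the one that gains the new bond to C3. Each product is an isoxazoline, a five-membered ring that runs through C3, N6, O1, C8 and C2, with C2 and C8 as stereocentres that each keep one hydrogen.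

Every barrier below is computed at B3LYP-D3(BJ)/def2-SVP in the gas phase; a barrier means, for both members, the height above the separated molecules; one set of geometries, from B3LYP-D3(BJ)/def2-SVP, serves both kinds of energy, and the harmonic frequencies come from there too; no lower barrier is named where the two lie within 1.0 kcal/mol; to get the zero-point-corrected energy, the harmonic vibrations' zero-point energy is added to the electronic energy. The trifluoromethyl member comes to a barrier of 3.2 kcal/mol in electronic energy, the ethyl member to one of 8.9 kcal/mol, a gap of 5.7 kcal/mol with the trifluoromethyl member as the lower. The barriers in the zero-point-corrected energy are 4.1 kcal/mol for the trifluoromethyl member and 9.8 kcal/mol for the ethyl member: the trifluoromethyl member has the lower one, by 5.7 kcal/mol. The barriers move by +0.9 kcal/mol for the trifluoromethyl member and by +0.9 kcal/mol for the ethyl member between electronic energy and the zero-point-corrected energy: taken as the ethyl member's barrier less the trifluoromethyl member's, the gap is +5.7 kcal/mol before the change and after, no move to the tenth. Among 781 counted pairs that 884 reactions of the class form, the same change of the kind of energy moves a barrier by 0.8 kcal/mol in the median and a pair's gap by 0.2 kcal/mol, sizes without sign; eight of ten gaps move by 0.4 kcal/mol or less; counted over the 445 pairs whose gap is called in electronic energy: the same order in the zero-point-corrected energy in 422, the other order in none, too close to call in 23; the count holds this pair too. Should a further pair of this class come up, the gap in electronic energy carries over to the zero-point-corrected energy as it is, within 0.4 kcal/mol in eight cases of ten; a barrier by itself moves by 0.8 kcal/mol in the median, at least twice as far as a gap (0.2 kcal/mol); how true the harmonic treatment is lies outside these numbers. This pair's gap moves by 0.0 kcal/mol, within the 0.4 kcal/mol that eight of ten keep; the trifluoromethyl member has the lower barrier in electronic energy and in the zero-point-corrected energy alike: the order holds.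

How often such an estimate holds was counted on some computed cases of the class; for further cases it may hold less often.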